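Start with the groups on and next to the reacting atoms in `O=[C:2]=[CH:4]/[CH:9]=[C:6](/C1CCCC1)[CH:1]=[CH2:8]>>O=[C:2]1[CH2:8][CH:1]=[C:6](C2CCCC2)[CH:9]=[CH:4]1`. The step drawn here, read from left to right, is a six-electron ring closure of a dienylketene to a cyclohexa-2,4-dienone. The reactant `[CH2:8]=[CH:1]/[C:6](=[CH:9]\[CH:4]=[C:2]=O)C1CCCC1` is an open chain of six carbons, running C2, C4, C9, C6, C1, C8. At one end sits the ketene: C2 bears a doubly bonded oxygen and no hydrogen, and C2 is doubly bonded to C4, which bears one hydrogen. At the other end sits a vinyl group: C1 bears one hydrogen, and C8 is a terminal methylene with two hydrogens. Between these two groups, C9 bears one hydrogen and C6 bears the cyclopentyl ring, the one substituent on the chain. That ring stands two bonds from C8 and three bonds from C2, and no bond inside it changes. Across the C9-C6 double bond, C4 and C1 stand on the same side as drawn, and the cyclopentyl ring stands on the side of the hydrogen on C9.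

The two chain ends are C2 and C8. C2-C8 forms, the one new bond of the step, and no bond breaks. The other five bonds of the chain change order. C2-C4 drops to a single bond, C9-C6 drops to a single bond, and C1-C8 drops to a single bond. C4-C9 rises to a double bond, and C6-C1 rises to a double bond. The carbon-oxygen double bond on C2 stands in both structures.

The product `O=[C:2]1[CH:4]=[CH:9][C:6](C2CCCC2)=[CH:1][CH2:8]1` is a ketone with a six-membered carbon ring. New in it: C2 now bears ring bonds to C4 and C8 beside its oxygen, and C8 is a ring methylene between C2 and C1.

In this class one molecule passes through the saddle point; level, geometries and harmonic frequencies: B3LYP-D3(BJ)/def2-SVP; an ideal gas, 298.15 K, 1 atm; barriers count from the reactant at its lowest located minimum. From electronic to Gibbs free energy a barrier adds three changes: zero-point energy, thermal enthalpy, and entropy times minus the temperature. This reaction's barrier: 9.4 kcal/mol in electronic energy, 9.7 kcal/mol in free energy; the correction is +0.3 kcal/mol. By itself the entropy term is +1.3 kcal/mol: on one molecule's way to the saddle point, translation and nearly all rotation stay as they were. Four in five of 66 counted reactions of the class show a correction from +0.7 kcal/mol to +2.1 kcal/mol, median +1.3 kcal/mol; here it lies under that range. What to try on a further reaction of the class: add 1.3 kcal/mol, allow a margin of 0.8 kcal/mol; at least four cases in five stayed inside that. 9.4 kcal/mol plus 1.3 kcal/mol makes 10.7 kcal/mol; computed: 9.7 kcal/mol; the gap, 1.0 kcal/mol, lies outside the margin.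

How often such an estimate holds was counted on some computed cases of the class; for further cases it may hold less often.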